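I look at the drawing: `C[C:6]#[CH:8].CC(C)(C)[S:7][OH:4]>>CC(C)(C)[S@:7](/[CH:8]=[CH:6]/C)=[O:4]`. C6 carries a methyl group. C8 is the terminal carbon of the triple bond and carries one hydrogen. S7 carries a tert-butyl group and O4, and O4 carries H4.

Partner A is `[CH:8]#[C:6]C`, which bears C6 and C8, and partner B is `CC(C)(C)[S:7][OH:4]`, which bears O4, H4 and S7.

As drawn, from left to right, this step is a syn addition of a sulfenic acid to an alkyne over five centres, giving the vinyl sulfoxide.

Now I count. Two bonds form, C6-H4 and C8-S7. One breaks, O4-H4. C6-C8 is drawn triple on the left and double on the right, and S7-O4 goes from single to double. So H4 leaves O4 for the carbon with the methyl group, and S7 binds the terminal carbon.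

That leaves me with four questions. Do these changes share one stage, or does the hydrogen move on its own? How far has each bond come at the saddle point? Which partner gives electrons? How high is the climb?

I go to the geometry. The optimised saddle point has C6-H4 at 1.47 Å and C8-S7 at 2.35 Å and O4-H4 at 1.15 Å at the transition state. For scale I take the ends of the path: O4-H4 at 0.98 Å at the reactant end of the path, and then C6-H4 at 1.10 Å at the product end of the path and C8-S7 at 1.80 Å.

Lengths alone give me no common measure, so I switch to bond orders. Here by bond order is meant the Wiberg bond order in the IAO basis, by charge the IAO charge, at B3LYP-D3(BJ)/def2-SVP. I take the moving hydrogen now. For its new bond, C6-H4 has made 35% of its change in bond order at the transition state. For its old one, O4-H4 has made 36% of its change in bond order. O4-H4 and C6-H4 are about equally far along at the transition state, and along the path O4-H4 and C6-H4 change together. At the sulfur end, C8-S7 has made 45% of its change in bond order at the transition state. The carbon-carbon link shows C6-C8 with a bond order of 2.35. On average the three forming and breaking bonds stand at 39% of their change in bond order. This is an early transition state. The path runs in one stage.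

Next, the electrons. I compare both frontier pairings: the gap from the HOMO of partner A to the LUMO of partner B at B3LYP-D3(BJ)/def2-SVP, 7.2 eV, and the gap from the HOMO of partner B to the LUMO of partner A at B3LYP-D3(BJ)/def2-SVP, 7.4 eV, are about the same. I check the atoms as well. Sulfur shows S7 with a charge of 0.28 e at the reactant end of the path and S7 with a charge of 0.58 e at the transition state. The carbon receiving the hydrogen shows C6 with a charge of -0.02 e at the reactant end of the path and C6 with a charge of -0.16 e at the transition state.

Last comes the height, and I fix the convention for it. Here, unless something else is named, an energy here is an electronic energy at PBE0-D3(BJ)/def2-TZVP on geometries from B3LYP-D3(BJ)/def2-SVP in the gas phase and a barrier is counted from the separated molecules. The calculation gives a barrier that comes to 9.9 kcal/mol above the separated molecules, in electronic energy at PBE0-D3(BJ)/def2-TZVP//B3LYP-D3(BJ)/def2-SVP in the gas phase.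

Where does the step end? The computed step ends with a reaction energy of -36.9 kcal/mol between the separate, relaxed molecules of the two sides, in electronic energy at PBE0-D3(BJ)/def2-TZVP//B3LYP-D3(BJ)/def2-SVP in the gas phase. With the geometries unchanged, a better level, ωB97M-V/def2-TZVP, gives this step a barrier of 17.7 kcal/mol and a reaction energy of -29.9 kcal/mol.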